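Note to self: begin with what sits on and next to the reacting atoms in `COC(=O)c1ccc([C:9](=[CH2:6])/[CH:3]=[CH:4]\[CH3:8])cc1>>COC(=O)c1ccc(/[C:9]([CH3:6])=[CH:3]/[CH:4]=[CH2:8])cc1`. C8 is a methyl carbon carrying H8, bonded to C4. C4 and C3 share a double bond, and the drawing has C8 and C9 cis across it. C9 carries two things besides C3: the terminal methylene carbon C6, by a double bond, and a benzene ring with the methyl ester group in the para position. So the chain runs C8, C4, C3, C9, C6, and the aryl group hangs on its inner carbon C9. The two chain ends, C8 and C6, carry only hydrogens.

Now the change. H8-C8 breaks and H8-C6 forms. In the drawing, C8-C4 rises to a double bond, C3-C9 rises to a double bond, C4-C3 drops to a single bond and C9-C6 drops to a single bond. C6 ends up as a methyl carbon on C9, and C8 as a terminal methylene carbon.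

The step drawn here, read from left to right, is a [1,5]-sigmatropic hydrogen shift.

Open questions for these notes: how high is the saddle point between these two minima, and how far does that number differ from level to level? The saddle point and the minima on both sides were optimised at B3LYP-D3(BJ)/def2-SVP. Every other level here is a single point on those structures. Throughout these notes, unless something else is named, an energy here is an electronic energy at B3LYP-D3(BJ)/def2-SVP in the gas phase and a barrier is counted from the reactant at its lowest located minimum.

Shifts come first, and I take them by name: the basis set kept, then the basis set changed, then functional and basis set both changed.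

With the basis set kept, going from B3LYP-D3(BJ)/def2-SVP to B3LYP/def2-SVP//B3LYP-D3(BJ)/def2-SVP, in electronic energy in the gas phase, moves the barrier, counted from the reactant at its lowest located minimum, by 0.7 kcal/mol: the two values count as about the same.

With the basis set changed, going from B3LYP-D3(BJ)/def2-SVP to B3LYP/6-31G(d)//B3LYP-D3(BJ)/def2-SVP, in electronic energy in the gas phase, moves the barrier, counted from the reactant at its lowest located minimum, by 0.7 kcal/mol: the two values count as about the same (this shift includes the effect of dropping the dispersion correction).

With functional and basis set both changed, going from B3LYP-D3(BJ)/def2-SVP to M06-2X/6-31G(d)//B3LYP-D3(BJ)/def2-SVP, in electronic energy in the gas phase, raises the barrier, counted from the reactant at its lowest located minimum, by 3.4 kcal/mol.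

Now the barriers themselves, in the same order. At the geometry's own level, H8 has to cross a barrier of 32.6 kcal/mol at B3LYP-D3(BJ)/def2-SVP in the gas phase, in electronic energy, above the reactant at its lowest located minimum. The first single point gives a barrier of 31.9 kcal/mol at B3LYP/def2-SVP//B3LYP-D3(BJ)/def2-SVP in the gas phase, in electronic energy, above the reactant at its lowest located minimum. The second one gives a barrier of 33.3 kcal/mol at B3LYP/6-31G(d)//B3LYP-D3(BJ)/def2-SVP in the gas phase, in electronic energy, above the reactant at its lowest located minimum. The third one gives a barrier of 36.0 kcal/mol at M06-2X/6-31G(d)//B3LYP-D3(BJ)/def2-SVP in the gas phase, in electronic energy, above the reactant at its lowest located minimum.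

What about the two ends of the step, with the former H8 on C6 set against H8 on C8? The geometry's own level has a -3.3 kcal/mol reaction energy at B3LYP-D3(BJ)/def2-SVP in the gas phase, in electronic energy, between the reactant and the product, each at its lowest located minimum. Next stands a -5.0 kcal/mol reaction energy at B3LYP/def2-SVP//B3LYP-D3(BJ)/def2-SVP in the gas phase, in electronic energy, between the reactant and the product, each at its lowest located minimum. Then comes a -4.6 kcal/mol reaction energy at B3LYP/6-31G(d)//B3LYP-D3(BJ)/def2-SVP in the gas phase, in electronic energy, between the reactant and the product, each at its lowest located minimum. The list closes with a -2.4 kcal/mol reaction energy at M06-2X/6-31G(d)//B3LYP-D3(BJ)/def2-SVP in the gas phase, in electronic energy, between the reactant and the product, each at its lowest located minimum.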